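Start with what sits on the reacting atoms in `c1ccc([C:8]#[N+:1][CH2-:9])cc1.CS[C:5]#[CH:6]>>CS[C:5]1=[CH:6][C:8](c2ccccc2)=[N:1][CH2:9]1`. A phenyl ring hangs on C8, N1 stands between C8 and C9 with a formal positive charge, and C9 is a methylene end with a formal negative charge. On the other partner a methylthio group sits on C5, while C6 carries one hydrogen. The step drawn here, read from left to right, is a 1,3-dipolar cycloaddition of a nitrile ylide to an alkyne. Which bonds must form? C8-C6 forms and C9-C5 forms. The product holds a ring of five atoms. That ring has a double bond between C5 and C6 and another between C8 and N1.

What would you expect before any energy is on the table? The forecaster judged this dipole to be among the most reactive of its kind. It reasoned that the methylthio group would raise the orbitals of the alkyne and make it less electrophilic. The forecaster expected C9 to land on a carbon poorly suited to receive a nucleophile. That mismatch should keep the barrier from vanishing. The reactivity of the dipole should still hold it down, the forecaster concluded. For the whole step, the forecaster reasoned that two sigma bonds would replace two pi bonds. It expected a charge-separated dipole to become a neutral ring and release a great deal of energy.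

How high is the climb, then? First the ground rules: here the level is ωB97M-V/def2-TZVP//B3LYP-D3(BJ)/def2-SVP in the gas phase, energies are told in electronic energy and a barrier is measured from the separated molecules, save where something else is named. The calculation finds a 5.3 kcal/mol barrier at ωB97M-V/def2-TZVP//B3LYP-D3(BJ)/def2-SVP in the gas phase, in electronic energy, above the separated molecules. As to the height of that climb, the blind forecast of 11.0 kcal/mol for the barrier in electronic energy above the separated molecules at ωB97M-V/def2-TZVP//B3LYP-D3(BJ)/def2-SVP in the gas phase turned out 5.7 kcal/mol too high.

Is that the one number for this saddle point? Ask from where you count. Move the zero and you get an 8.1 kcal/mol barrier at ωB97M-V/def2-TZVP//B3LYP-D3(BJ)/def2-SVP in the gas phase, in electronic energy, above the complex of the two partners. How far apart do the two zeros lie at the geometry's own level? Counted from the complex of the two partners the barrier in electronic energy at B3LYP-D3(BJ)/def2-SVP in the gas phase is 3.8 kcal/mol higher than counted from the separated molecules. The depth of the complex is no sharp number here: in a double-zeta basis close partners borrow each other's basis functions, and that lowers both the complex and the transition state by a few kcal/mol against the separated molecules.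

Now hold the structures still and change only the method. One set of structures, the saddle point and the minima on both sides as optimised at B3LYP-D3(BJ)/def2-SVP, gives a barrier in electronic energy above the separated molecules in the gas phase of 2.0 kcal/mol at B3LYP-D3(BJ)/def2-SVP, 3.4 kcal/mol at B3LYP-D3(BJ)/def2-TZVP, 3.3 kcal/mol at M06-2X/6-31G(d), 2.1 kcal/mol at PBE0-D3(BJ)/def2-TZVP and 5.3 kcal/mol at ωB97M-V/def2-TZVP. Step through these one at a time. Set against B3LYP-D3(BJ)/def2-SVP, B3LYP-D3(BJ)/def2-TZVP//B3LYP-D3(BJ)/def2-SVP raises the barrier, counted from the separated molecules, by 1.4 kcal/mol; both barriers are in electronic energy in the gas phase. Next in line, set against B3LYP-D3(BJ)/def2-SVP, M06-2X/6-31G(d)//B3LYP-D3(BJ)/def2-SVP raises the barrier, counted from the separated molecules, by 1.3 kcal/mol; both barriers are in electronic energy in the gas phase. And for the remaining method, set against B3LYP-D3(BJ)/def2-SVP, PBE0-D3(BJ)/def2-TZVP//B3LYP-D3(BJ)/def2-SVP moves the barrier, counted from the separated molecules, by 0.1 kcal/mol: the two values count as about the same; both barriers are in electronic energy in the gas phase.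

Where does the step lead? The step ends with a reaction energy of -99.6 kcal/mol at ωB97M-V/def2-TZVP//B3LYP-D3(BJ)/def2-SVP in the gas phase, in electronic energy, between the separate, relaxed molecules of the two sides. The blind forecast of -62.0 kcal/mol for the reaction energy in electronic energy between the separate, relaxed molecules of the two sides at ωB97M-V/def2-TZVP//B3LYP-D3(BJ)/def2-SVP in the gas phase turned out 37.6 kcal/mol too high. The path shows a reaction energy of -96.9 kcal/mol at ωB97M-V/def2-TZVP//B3LYP-D3(BJ)/def2-SVP in the gas phase, in electronic energy, between the minima at the two ends of the path. The same path also shows a reaction energy of -93.6 kcal/mol at B3LYP-D3(BJ)/def2-SVP in the gas phase, in electronic energy, between the minima at the two ends of the path.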